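Which bonds change in the step `N#C[C@@H:4]1[C:7](=O)[CH:9]=[C:2]1Oc1ccccc1>>N#C/[CH:4]=[C:2](/Oc1ccccc1)[CH:9]=[C:7]=O`, and how far is the barrier of a step of this class corrected, with what margin for a further reaction? In the reactant `N#C[C@@H:4]1[C:7](=O)[CH:9]=[C:2]1Oc1ccccc1` the cyano group and one hydrogen sit on C4, the carbonyl oxygen sits on the neighbouring C7, the phenoxy group sits through its oxygen on C2, the other neighbour of C4, and one hydrogen sits on C9, which lies between C7 and C2. The step drawn here, read from left to right, is an electrocyclic ring opening of a cyclobutenone to a vinylketene. The ring holds four carbons in the sequence C4, C7, C9, C2, closed by the bond from C2 to C4. C9-C2 is its one double bond, C7 is its ketone carbon, and C4 is the one stereocentre drawn. All four ring bonds take part in the step. C7-C4, the bond between the carbonyl carbon and the carbon that bears the cyano group, breaks, and it is the one bond that does. It stands across the ring from C9-C2. The other three ring bonds stay in place as links between their atoms and change their order. C7-C9 rises to a double bond, which gives C7 a double bond on each side, to C9 and to its oxygen. C2-C4 rises to a double bond as well, and C9-C2 drops to a single bond. The hydrogens on C4 and C9, the cyano group and the phenoxy group stay on the carbons that bear them, and the phenyl ring takes no part in the change. In the product `N#C/[CH:4]=[C:2](\[CH:9]=[C:7]=O)Oc1ccccc1` the four carbons form an open chain with a ketene end at C7, the stereocentre at C4 is gone, and the cyano and phenoxy groups stand on opposite sides of the double bond C2-C4, as drawn. Counted from the minimum at the reactant end of the path; in this class one molecule passes through the saddle point; all at B3LYP-D3(BJ)/def2-SVP, geometries and harmonic frequencies too, as an ideal gas at 298.15 K and 1 atm. Added here are the changes in zero-point energy and thermal enthalpy and the entropy term, which is minus the temperature times the change in entropy. In electronic energy 18.1 kcal/mol, in free energy 16.9 kcal/mol: this reaction's correction comes to -1.2 kcal/mol. Over 96 counted reactions of the class: a median of -1.4 kcal/mol, -2.0 kcal/mol to -1.0 kcal/mol for four in five; here it lies inside that range. For a further reaction of the class: its electronic barrier less 1.4 kcal/mol, margin 0.6 kcal/mol: enough in at least four of five counted reactions. What the median correction gives here, 16.7 kcal/mol, misses the computed 16.9 kcal/mol by 0.2 kcal/mol: inside the margin.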